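`C[C:2](=[O:5])[CH:1]=[C:3]=[O:4].FC(F)(F)[C:10]#[CH:8]>>C[c:2]1[o:5][cH:8][c:10](C(F)(F)F)[c:3](=[O:4])[cH:1]1`

`C[C:2](=[O:5])[CH:1]=[C:3]=[O:4].CC[C:10]#[CH:8]>>CC[c:10]1[c:3](=[O:4])[cH:1][c:2](C)[o:5][cH:8]1`

As drawn, from left to right, either reaction is a [4+2] cycloaddition of an alpha-oxoketene with an alkyne to a 4H-pyran-4-one.

One group separates these two reactions: the alkyne carbon C10 carries a trifluoromethyl group in the trifluoromethyl member and an ethyl group in the ethyl member. The alpha-oxoketene is common to both. It has a methyl group on the ketone carbon C2, which is double-bonded to O5 and single-bonded to C1. C1 bears one hydrogen and is double-bonded to the ketene carbon C3, which is in turn double-bonded to O4. The alkyne has a triple bond between C10 and C8, and C8 is the terminal carbon, bearing one hydrogen. In both members two bonds form: O5-C8 and C3-C10. No bond breaks as drawn. In the same step O5-C2 drops to a single bond, C2-C1 rises to a double bond, C1-C3 drops to a single bond, and C8-C10 goes from triple to double. The changed group stands directly on C10, an atom that gains a bond, and one atom along from C8, the other alkyne carbon that gains one. Each product has a six-membered ring of O5, C2, C1, C3, C10 and C8, with O4 as a carbonyl oxygen on C3, the methyl group on C2, hydrogen on C1 and C8, and the varied group on C10.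

One set of geometries, from the gas phase, serves both media; the zero of both barriers is the separated molecules; which barrier is the lower is said only for gaps over 1.0 kcal/mol; all barriers here are electronic energies from one level, B3LYP-D3(BJ)/def2-SVP.

For the trifluoromethyl member the barrier in the gas phase is 13.8 kcal/mol, for the ethyl member it is 15.5 kcal/mol, a gap of 1.7 kcal/mol with the trifluoromethyl member as the lower.

The trifluoromethyl member's barrier stands at 15.2 kcal/mol and the ethyl member's at 17.4 kcal/mol in a conductor-like polarizable continuum model of toluene; the trifluoromethyl member's is the lower by 2.2 kcal/mol.

Between the gas phase and the conductor-like model of toluene the two barriers move by +1.4 kcal/mol (the trifluoromethyl member) and +1.9 kcal/mol (the ethyl member); the ethyl member's barrier less the trifluoromethyl member's makes a gap of +1.7 kcal/mol before the change and of +2.2 kcal/mol after, a move of 0.5 kcal/mol.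

Across 299 counted pairs of 216 reactions in this class, the sizes of the moves have these medians: 1.4 kcal/mol for a barrier, 0.2 kcal/mol for a gap; for eight of ten gaps the move is 0.4 kcal/mol or less; counted over the 196 pairs whose gap is called in the gas phase: the same order in the conductor-like model of toluene in 181, the other order in none, too close to call in 15; this pair is among those counted.

For a further pair of this class, what the gap is in the gas phase serves as the estimate in the conductor-like model of toluene, and eight of ten stay within 0.4 kcal/mol of that; a barrier by itself moves by 1.4 kcal/mol in the median, at least twice as far as a gap (0.2 kcal/mol); these numbers leave aside how near the continuum model comes to the truth.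

With 0.5 kcal/mol, the move of this pair's gap lies beyond the allowance of 0.4 kcal/mol; the order of the two holds, with the trifluoromethyl member the lower in the gas phase as in the conductor-like model of toluene.

How often such an estimate holds was counted on some computed cases of the class; for further cases it may hold less often.

B3LYP-D3(BJ)/def2-SVP puts the gas-phase barriers too low: on the same geometries ωB97M-V/def2-TZVP gives 21.4 kcal/mol for the trifluoromethyl member and 24.0 kcal/mol for the ethyl member.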